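The bonds to be made and broken lie along the labelled chain of `C[C:5](/[CH:3]=[C:9](/c1ccccc1F)[CH:8]=[CH2:6])=[C:4]=O>>C[C:5]1=[CH:3][C:9](c2ccccc2F)=[CH:8][CH2:6][C:4]1=O`: C4-C6 is the one new bond, and five bonds of that chain change their order. The step drawn here, read from left to right, is a six-electron ring closure of a dienylketene to a cyclohexa-2,4-dienone. The reactant is an open chain of six carbon atoms, C4, C5, C3, C9, C8 and C6, with a ketene at one end and a vinyl group at the other. C4 is the ketene carbon that carries the oxygen by a double bond, and it is doubly bonded to C5 as well. C5 bears a methyl group and is singly bonded to C3. C3 carries one hydrogen and a double bond to C9. C9 bears an ortho-fluorophenyl group and is singly bonded to C8. C8 carries one hydrogen and a double bond to C6, and C6 is a methylene end with two hydrogens. The double bond between C3 and C9 is drawn with C5 and C8 on the same side. The two chain ends, C4 and C6, are the atoms that join, and C4-C6 forms. Along the chain, C4-C5 drops to a single bond, C5-C3 rises to a double bond, C3-C9 drops to a single bond, C9-C8 rises to a double bond and C8-C6 drops to a single bond. New in the product is a six-membered carbon ring, closed by C4-C6, in which C4 is a ketone carbon between C5 and C6, and C6 is a ring methylene bonded to C8 and C4. Gas phase, electronic energies, barriers from the minimum at the reactant end of the path; the geometries come from B3LYP-D3(BJ)/def2-SVP. Between B3LYP-D3(BJ)/def2-SVP and ωB97M-V/def2-TZVP this step's barrier moves by +3.5 kcal/mol: from 6.0 kcal/mol to 9.5 kcal/mol. The class's own record, 53 steps computed alike: a median move of +3.7 kcal/mol, eight of ten from +3.3 kcal/mol to +3.9 kcal/mol: this step lies inside that span. In eight of ten or more of these steps the class's median, added to the barrier at B3LYP-D3(BJ)/def2-SVP, gave the barrier at ωB97M-V/def2-TZVP to within 0.4 kcal/mol: on a next step of the class computed alike allow for that much. This step's own sum, 9.7 kcal/mol, misses its barrier at ωB97M-V/def2-TZVP by 0.2 kcal/mol: within the allowance; taken as it is, the barrier at B3LYP-D3(BJ)/def2-SVP misses that at ωB97M-V/def2-TZVP by 3.5 kcal/mol; this step is itself among the 53 steps counted.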